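The bonds to be made and broken can be read off the labels of the reaction as drawn: `Clc1cccc(-c2cccc[n:1]2)c1.[CH2:2]1[O:7][O:5]1>>Clc1cccc(-c2cccc[n+:1]2[O-:7])c1.[CH2:2]=[O:5]`. The step drawn here, read from left to right, is an oxidation of a pyridine at nitrogen to its N-oxide by a dioxirane.

One bond has to be made, N1-O7, and two have to be broken, O7-O5 and O7-C2. The pyridine is a six-membered ring of five carbons and the nitrogen N1. N1 carries no hydrogen and no substituent, and its two neighbours are both ring carbons. One of these neighbours bears a hydrogen. The other bears a phenyl ring, joined through a single carbon-carbon bond, and that phenyl ring has a chlorine meta to the junction. The dioxirane is a three-membered ring made of C2, O5 and O7. C2 bears two hydrogens and is bonded to both oxygens, and the two oxygens are bonded to each other. O7 thus has C2 and O5 as its two neighbours, and both of these bonds are among those that break. O5 keeps its bond to C2, and O5-C2 rises to a double bond. Two molecules stand on the right of the drawing. In the N-oxide, N1 bears O7 through a new single bond, with a formal positive charge on N1 and a formal negative charge on O7. The other molecule is formaldehyde, in which C2 keeps its two hydrogens and O5 is its only oxygen.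

The class here is one where two molecules meet at the saddle point; the barriers stand above the separated molecules, and B3LYP-D3(BJ)/def2-SVP supplied energies, geometries and harmonic frequencies, for ideal gases at 298.15 K, 1 atm each. Three terms lead from the electronic barrier to the free energy of activation: zero-point energy, thermal enthalpy, and minus the temperature times the entropy, each as a change. A barrier of 21.4 kcal/mol in free energy stands beside this step's electronic barrier of 9.6 kcal/mol: the correction is +11.8 kcal/mol. The entropy term alone comes to +11.8 kcal/mol: at the saddle point two molecules move as one unit, and free motion has turned into vibration. Four in five of 33 counted steps of the class show a correction from +9.9 kcal/mol to +12.5 kcal/mol, median +11.9 kcal/mol; this step's correction lies inside that range. A margin of 2.0 kcal/mol around the electronic barrier plus 11.9 kcal/mol took in at least four in five of these steps: keep it for a further step. Tried on this step: 9.6 kcal/mol and 11.9 kcal/mol add up to 21.5 kcal/mol; the calculation gives 21.4 kcal/mol: 0.1 kcal/mol off, inside the margin.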